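`CC(=O)N[C@@H]1C[C@H:7]2[CH:9]=[CH:5][C@@H:2]1[C:3](=O)[O:6]2`

Take nothing on trust, and start with what is drawn. C2 carries the carbonyl carbon C3, and its ring neighbour is the carbon that bears the acetamido group. C7 carries the ring oxygen O6, and its ring neighbour is a methylene group. C3 and O6 are joined to each other, so they form a bridge from C2 to C7. On the other side, C5 and C9 link the same two atoms through a double bond. The reaction as drawn is `CC(=O)N[C@@H]1C[C@H:7]2[CH:9]=[CH:5][C@@H:2]1[C:3](=O)[O:6]2>>O=[C:3]=[O:6].CC(=O)N[C@@H]1C[CH:7]=[CH:9][CH:5]=[CH:2]1`. The step drawn here, read from left to right, is a retro-Diels-Alder loss of carbon dioxide from the bicyclic adduct of a 2-pyrone and an alkene. Two bonds break, C2-C3 and C7-O6. C2-C5 rises to a double bond, C9-C7 rises to a double bond, O6-C3 rises to a double bond, and C5-C9 drops to a single bond.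

What would one expect from these structures alone? The forecaster reasoned that the reorganisation would pass through a single cyclic transition state. The forecaster concluded that the path should run in one stage with no intermediate. The forecaster thought that C2-C3 would be the stronger bond and that positive character at C7 would find support in the adjacent alkene. It expected C7-O6 to stretch ahead of C2-C3 for that reason. The forecaster judged that stable carbon dioxide and a conjugated diene would roughly repay the two lost bonds. That balance should place the transition state midway along the path. The forecaster guessed the barrier height from the class of the step.

Now the path, and first its terms. Unless the sentence names something else, read every energy as electronic energy at B3LYP-D3(BJ)/def2-SVP in the gas phase and every barrier as measured from the minimum at the reactant end of the path. By bond order is meant the Wiberg bond order in the IAO basis, by charge the IAO charge.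

Take C2-C3 and C7-O6 on the climb: how long are they, and what are their bond orders? 23% into the stretch of the path in which the bonds change, the electronic energy at B3LYP-D3(BJ)/def2-SVP in the gas phase stands at 20.2 kcal/mol above the minimum at the reactant end of the path; C2-C3 is 1.57 Å long (bond order 0.87), C7-O6 is 1.91 Å long (0.61).

Where does the transition state lie? 51% of the stretch of the path in which the bonds change lies before the transition state. And how far along is it by the breaking bonds themselves? The blind forecast that the transition state would be central holds: the two breaking bonds have made 53% of their change in bond order at the transition state, on average: by that measure (under 40% early, over 60% late) it is central; where it lies on the way, in per cent of the stretch, is another measure.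

How high is this saddle? The calculation returns a 36.5 kcal/mol barrier above the minimum at the reactant end of the path, in electronic energy at ωB97M-V/def2-TZVP//B3LYP-D3(BJ)/def2-SVP in the gas phase. Right beside it stands a 29.3 kcal/mol barrier above the minimum at the reactant end of the path, in electronic energy at B3LYP-D3(BJ)/def2-SVP in the gas phase. The blind forecast of 31.0 kcal/mol for the barrier in electronic energy above the minimum at the reactant end of the path at B3LYP-D3(BJ)/def2-SVP in the gas phase turned out 1.7 kcal/mol too high, which counts as a hit.

Do C2-C3 and C7-O6 change together or one after the other? The blind forecast that C7-O6 would change before C2-C3 along the path holds: along the path C2-C3 lags behind C7-O6. Where on the stretch does each bond reach its midpoint? C7-O6 has made half of its change by 37% of the stretch of the path in which the bonds change, and C2-C3 has made half of its change by 61% of that stretch.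

How many stages does the path have? The blind forecast that the path would run in one stage holds: along the path the bonds change in one stage.

And on the far side of the saddle, how much of C2-C3 and C7-O6 is left? 98% into the stretch of the path in which the bonds change, the electronic energy at B3LYP-D3(BJ)/def2-SVP in the gas phase stands at 9.0 kcal/mol above the minimum at the reactant end of the path; C2-C3 is 2.37 Å long (bond order 0.09), C7-O6 is 2.56 Å long (0.02). The point at 98% of that stretch is not the path's end: its energy stands 17.9 kcal/mol above the minimum at the product end of the path. The calculation finds a reaction energy of -8.9 kcal/mol between the minima at the two ends of the path, in electronic energy at B3LYP-D3(BJ)/def2-SVP in the gas phase.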